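I have two bonds to make in `Fc1c(F)c(F)c([N:6]=[N+:2]=[N-:9])c(F)c1F.C/[CH:3]=[CH:7]/[N+](=O)[O-]>>C[C@@H:3]1[N:9]=[N:2][N:6](c2c(F)c(F)c(F)c(F)c2F)[C@H:7]1[N+](=O)[O-]`: N6-C7 and N9-C3. I read the two sides. N6 carries the fluorinated ring and ends up on C7, the carbon with the nitro group. N9, the terminal nitrogen, ends up on C3, the carbon with the methyl group. C7-C3 drops to a single bond. N6-N2 drops to a single bond. The new ring has five atoms: N6, N2, N9, C3 and C7.

As drawn, from left to right, this step is a 1,3-dipolar cycloaddition of an azide to an alkene.

Now the questions. How high is the barrier of this step? Which barrier do I mean, when one saddle point can carry several numbers? Where does each kind of energy place it? And where does the step lead?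

I fix my convention now. Unless something else is named, an energy here is an electronic energy at ωB97M-V/def2-TZVP on geometries from B3LYP-D3(BJ)/def2-SVP in the gas phase and a barrier is counted from the separated molecules. Bare electronic energy comes first. I write down a barrier that comes to 16.7 kcal/mol above the separated molecules, in electronic energy at ωB97M-V/def2-TZVP//B3LYP-D3(BJ)/def2-SVP in the gas phase.

Next I add zero-point energy. That gives a barrier that comes to 18.1 kcal/mol above the separated molecules, in electronic energy with zero-point energy at ωB97M-V/def2-TZVP//B3LYP-D3(BJ)/def2-SVP in the gas phase. I also want this move as a shift. At B3LYP-D3(BJ)/def2-SVP in the gas phase, electronic energy with zero-point energy in place of electronic energy raises the barrier, counted from the separated molecules, by 1.4 kcal/mol.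

Enthalpy is my next stop. The saddle point now carries a barrier that comes to 17.5 kcal/mol above the separated molecules, in enthalpy at ωB97M-V/def2-TZVP//B3LYP-D3(BJ)/def2-SVP in the gas phase. I check the shift again. At B3LYP-D3(BJ)/def2-SVP in the gas phase, enthalpy in place of electronic energy moves the barrier, counted from the separated molecules, by 0.8 kcal/mol: the two values count as about the same.

Now I go to free energy, with the vibrations still harmonic. The step stands at a barrier that comes to 31.8 kcal/mol above the separated molecules, in free energy (harmonic, 1 atm) at ωB97M-V/def2-TZVP//B3LYP-D3(BJ)/def2-SVP in the gas phase. I take the shift here too. At B3LYP-D3(BJ)/def2-SVP in the gas phase, free energy (harmonic, 1 atm) in place of electronic energy raises the barrier, counted from the separated molecules, by 15.1 kcal/mol.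

Then the low modes. The treatment after Grimme gives each vibration an entropy between that of a harmonic oscillator and that of a free rotor, closer to the rotor the softer the vibration, while zero-point energy and enthalpy stay harmonic. With that treatment I get a barrier that comes to 32.8 kcal/mol above the separated molecules, in free energy (low modes after Grimme, 1 atm) at ωB97M-V/def2-TZVP//B3LYP-D3(BJ)/def2-SVP in the gas phase. The shift goes down in my notes as well. At B3LYP-D3(BJ)/def2-SVP in the gas phase, free energy (low modes after Grimme, 1 atm) in place of electronic energy raises the barrier, counted from the separated molecules, by 16.1 kcal/mol.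

One change remains, the standard state. For the harmonic free energy I now have a barrier that comes to 29.9 kcal/mol above the separated molecules, in free energy (harmonic, 1 M) at ωB97M-V/def2-TZVP//B3LYP-D3(BJ)/def2-SVP in the gas phase. I note its shift. At B3LYP-D3(BJ)/def2-SVP in the gas phase, free energy (harmonic, 1 M) in place of electronic energy raises the barrier, counted from the separated molecules, by 13.2 kcal/mol. With the low modes after Grimme, the step stands at a barrier that comes to 30.9 kcal/mol above the separated molecules, in free energy (low modes after Grimme, 1 M) at ωB97M-V/def2-TZVP//B3LYP-D3(BJ)/def2-SVP in the gas phase. I note that shift too. At B3LYP-D3(BJ)/def2-SVP in the gas phase, free energy (low modes after Grimme, 1 M) in place of electronic energy raises the barrier, counted from the separated molecules, by 14.2 kcal/mol.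

That leaves the end of the path. I note a reaction energy that comes to -17.8 kcal/mol between the minima at the two ends of the path, in electronic energy at B3LYP-D3(BJ)/def2-SVP in the gas phase. The step closes with a reaction energy that comes to -24.5 kcal/mol between the minima at the two ends of the path, in electronic energy at ωB97M-V/def2-TZVP//B3LYP-D3(BJ)/def2-SVP in the gas phase.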